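What is the barrier of this step at each level of theory, and how far does the number differ from level to level?

At the saddle point of `[CH2:3]=[NH+:2][CH2-:9].CO[CH:6]=[CH2:7]>>CO[C@H:6]1[CH2:9][NH:2][CH2:3][CH2:7]1` the reacting atoms form a ring of five atoms, C3, N2, C9, C6 and C7, and the transition state is exo. In the drawing, C3 carries a double bond to N2, N2 bears the positive formal charge and C9 bears the negative one. The second molecule has a double bond between C7 and C6, with a methoxy group on C6 and a methylene end at C7. C3-C7 forms and C9-C6 forms; these are the two new bonds. C3-N2 drops to a single bond, and C7-C6 drops to a single bond. The product carries no formal charges. Its five-membered ring runs from C6 through C9, N2, C3 and C7 back to C6, and the methoxy group stays on C6.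

As drawn, from left to right, this step is a 1,3-dipolar cycloaddition of an azomethine ylide to an alkene.

The saddle point and the minima on both sides were optimised at B3LYP-D3(BJ)/def2-SVP, and every other level here is a single point on those geometries. Three questions stay open. How high is the barrier at that level? What do the other levels give for the barrier and for the reaction energy? How far does each barrier stand from the number at the geometry's own level?

Unless something else is named, an energy here is an electronic energy at B3LYP-D3(BJ)/def2-SVP in the gas phase and a barrier is counted from the separated molecules. The step has a barrier that comes to 1.9 kcal/mol above the separated molecules, in electronic energy at B3LYP-D3(BJ)/def2-SVP in the gas phase. The path also passes through a complex of the two partners, and from there the step has a barrier that comes to 3.9 kcal/mol above the complex of the two partners, in electronic energy at B3LYP-D3(BJ)/def2-SVP in the gas phase. Counted from the complex of the two partners the barrier in electronic energy at B3LYP-D3(BJ)/def2-SVP in the gas phase is 2.0 kcal/mol higher than counted from the separated molecules. Keep basis-set superposition in mind: with a double-zeta basis, partners that sit close use each other's basis functions, so the complex and the saddle point both come out a few kcal/mol too low relative to the separated molecules.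

The question now turns to the other levels, each a single point on the geometries above. Staying with the same functional and changing the basis set, the calculation gives a barrier that comes to 4.1 kcal/mol above the separated molecules, in electronic energy at B3LYP-D3(BJ)/def2-TZVP//B3LYP-D3(BJ)/def2-SVP in the gas phase. Keeping the original basis set and changing the functional yields a barrier that comes to 3.6 kcal/mol above the separated molecules, in electronic energy at ωB97X-D/def2-SVP//B3LYP-D3(BJ)/def2-SVP in the gas phase.

Now the reaction energies. For the two sides as drawn, the geometry's own level yields a -62.6 kcal/mol reaction energy between the separate, relaxed molecules of the two sides, in electronic energy at B3LYP-D3(BJ)/def2-SVP in the gas phase. The single point with the other basis set gives a -57.7 kcal/mol reaction energy between the separate, relaxed molecules of the two sides, in electronic energy at B3LYP-D3(BJ)/def2-TZVP//B3LYP-D3(BJ)/def2-SVP in the gas phase. The single point with the second functional gives a -71.9 kcal/mol reaction energy between the separate, relaxed molecules of the two sides, in electronic energy at ωB97X-D/def2-SVP//B3LYP-D3(BJ)/def2-SVP in the gas phase.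

How far, then, does each barrier stand from the number at the geometry's own level? For the change of basis set, going from B3LYP-D3(BJ)/def2-SVP to B3LYP-D3(BJ)/def2-TZVP//B3LYP-D3(BJ)/def2-SVP, in electronic energy in the gas phase, raises the barrier, counted from the separated molecules, by 2.2 kcal/mol. For the change of functional, going from B3LYP-D3(BJ)/def2-SVP to ωB97X-D/def2-SVP//B3LYP-D3(BJ)/def2-SVP, in electronic energy in the gas phase, raises the barrier, counted from the separated molecules, by 1.7 kcal/mol. Outside that comparison, for steps of this kind the more reliable ωB97M-V/def2-TZVP puts the reaction energy about 14 kcal/mol lower than B3LYP-D3(BJ)/def2-TZVP does, which would make it about -72 kcal/mol for this step.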